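Let me read the drawing before anything else. `[N-:7]=[N+:2]=[O:9]` is a chain of three atoms: N7, N2 and O9. N7 carries the negative formal charge and N2 the positive one. O9 stands at the other end with no formal charge. `c1ccc(C[C:1]#[CH:8])nc1` is a terminal alkyne. C8 bears one hydrogen. C1 bears a methylene group. That methylene links C1 to a pyridine ring, at the ring carbon next to the ring nitrogen. Nothing else sits on the triple bond.

Now the fork. I have two chain ends and two alkyne carbons. Each end must find one carbon, and I can pair them in two ways. I write down one pairing: `[N-:7]=[N+:2]=[O:9].c1ccc(C[C:1]#[CH:8])nc1>>c1ccc(C[c:1]2[n:7][n:2][o:9][cH:8]2)nc1`. Here O9-C8 forms and N7-C1 forms. This is the substituted carbon at nitrogen path. The other pairing swaps the partners: `[N-:7]=[N+:2]=[O:9].c1ccc(C[C:1]#[CH:8])nc1>>c1ccc(C[c:1]2[o:9][n:2][n:7][cH:8]2)nc1`. Here O9-C1 forms and N7-C8 forms. This is the substituted carbon at oxygen path. Two bonds form on each path. Each product has a ring of five atoms. In one, the ring runs C1, N7, N2, O9, C8. In the other, it runs C1, O9, N2, N7, C8. So the two products differ only in which chain end sits on the substituted carbon.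

What would one guess from the structures alone? The forecaster reasoned that N7 would be the nucleophilic end of the chain and O9 the electrophilic end, which is probably mistaken: in nitrous oxide the usual picture is the reverse. It thought that the larger empty-orbital lobe would sit on C8. It reasoned that C8 would also be the more open carbon, with no substituent in the way. The forecaster argued that N7 should bond to C8 and that O9 should close onto C1. On that reasoning, the other pairing was expected to be a mismatch in polarity and in access to the carbon. The forecaster expected that the substituted carbon at oxygen path would have the lower barrier.

Here the level is ωB97M-V/def2-TZVP//B3LYP-D3(BJ)/def2-SVP in the gas phase, energies are told in electronic energy and a barrier is measured from the separated molecules, save where something else is named. On the barriers: the blind forecast that the substituted carbon at oxygen path would have the lower barrier does not hold: the barrier in electronic energy above the separated molecules at ωB97M-V/def2-TZVP//B3LYP-D3(BJ)/def2-SVP in the gas phase on the substituted carbon at nitrogen path, 29.4 kcal/mol, and that on the substituted carbon at oxygen path, 28.8 kcal/mol, are about the same.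

Now I walk each path to its saddle point. By bond order is meant the Wiberg bond order in the IAO basis, by charge the IAO charge, at B3LYP-D3(BJ)/def2-SVP. At both saddle points the reacting atoms form a ring of five atoms. I take the pairing of C1 with nitrogen. Its saddle point has lengths of 2.10 Å for O9-C8 and 2.04 Å for N7-C1 at the transition state of the substituted carbon at nitrogen path. I turn to the pairing of C1 with oxygen. The optimised structure there has lengths of 2.16 Å for O9-C1 and 2.01 Å for N7-C8 at the transition state of the substituted carbon at oxygen path.

Now the gap between the two barriers. The barrier in electronic energy above the separated molecules at ωB97M-V/def2-TZVP//B3LYP-D3(BJ)/def2-SVP in the gas phase of the substituted carbon at oxygen path and that of the substituted carbon at nitrogen path lie 0.6 kcal/mol apart, which counts as about the same. I write that down plainly: the substituted carbon at oxygen path and the substituted carbon at nitrogen path lie too close to name a winner.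

Next question: how far has each path come? The transition state is early in both paths. On the path with C1 at nitrogen, N7-C1 and O9-C8 are about equally far along at the transition state of the substituted carbon at nitrogen path.

Now the alkyne carbons. The path with C1 at nitrogen carries a charge of -0.18 e on C8 at the transition state of the substituted carbon at nitrogen path and a charge of -0.01 e on C1. The path with C1 at oxygen carries a charge of -0.22 e on C8 at the transition state of the substituted carbon at oxygen path and a charge of 0.03 e on C1. The chain ends come next. The two paths are about the same in the charge on O9 and the charge on N7, all at the transition state.

Now the products. The reaction energy in electronic energy between the separate, relaxed molecules of the two sides at ωB97M-V/def2-TZVP//B3LYP-D3(BJ)/def2-SVP in the gas phase on the substituted carbon at nitrogen path, -45.5 kcal/mol, and that on the substituted carbon at oxygen path, -46.1 kcal/mol, are about the same.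

One check remains, with the method behind the geometries: the barrier in electronic energy above the separated molecules at B3LYP-D3(BJ)/def2-SVP in the gas phase on the substituted carbon at nitrogen path, 24.2 kcal/mol, and that on the substituted carbon at oxygen path, 23.4 kcal/mol, are about the same.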